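The forecaster's first thought on seeing the structures would have gone to the substituents on the reacting atoms. The reaction stands as `COC(=O)[C:5]#[N+:8][N-:3]C.CCOC[C:9]#[CH:2]>>CCOC[c:9]1[n:3](C)[n:8][c:5](C(=O)OC)[cH:2]1`. The step drawn here, read from left to right, is a 1,3-dipolar cycloaddition of a nitrile imine to an alkyne. Partner A is `C[N-:3][N+:8]#[C:5]C(=O)OC`, which bears N3, C5 and N8, and partner B is `[CH:2]#[C:9]COCC`, which bears C2 and C9. In partner A, C5 carries the ester group and N3 a methyl group. In partner B, C2 is the terminal carbon of the triple bond and C9 bears the ethoxymethyl group. Two bonds form, C5-C2 and N3-C9, and a five-membered ring closes.

The forecaster reasoned that the ester group would withdraw electron density from C5 and make that terminus the more electrophilic end of the dipole. C2 was thought to be the more nucleophilic carbon of the triple bond. The forecaster concluded that the C5-C2 contact should be the more advanced one at the transition state. N3 and C9 were expected to be electronically less well matched, and N3-C9 should lag and stay noticeably longer. The forecaster judged nitrile imines to be reactive dipoles with small frontier-orbital gaps. It reasoned that the ester group would narrow the gap further toward an ordinary alkyne, and that the ether on the alkyne would have little conjugative effect. The forecaster assumed that counting from the weakly bound complex of the two molecules would add to the barrier. The forecaster reasoned that the step should release much energy because two pi bonds would become two sigma bonds. It concluded that the transition state should come early, with both forming bonds still long.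

The question of the lengths comes first, at the saddle point of the calculation. The optimised structure has a C5-C2 distance of 2.30 Å at the transition state. The forecast of 2.20 Å for C5-C2 was 0.10 Å too short, which counts as a hit. The other forming bond stands at an N3-C9 distance of 2.52 Å. The forecast of 2.42 Å for N3-C9 was 0.10 Å too short, which counts as a hit. Once the ring has closed, the same two bonds stand at a C5-C2 distance of 1.42 Å at the product end of the path and an N3-C9 distance of 1.37 Å.

By bond order is meant the Wiberg bond order in the IAO basis, by charge the IAO charge, at B3LYP-D3(BJ)/def2-SVP. In these terms the saddle point has a bond order of 0.22 for C5-C2 at the transition state and a bond order of 0.14 for N3-C9. Within the partners, the same structure has a bond order of 1.57 for N8-N3, a bond order of 1.96 for C5-N8 and a bond order of 2.66 for C2-C9. Progress along the forming bonds comes next: C5-C2 has covered 16% of the way to its product bond order, and N3-C9 has covered 11% of the way to its product bond order. The two forming bonds have made 13% of their change in bond order on average. Along the path N3-C9 lags behind C5-C2, and along the path the bonds change in one stage. On the position of the saddle point along the path, the blind forecast that the transition state would be early holds: this is an early transition state.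

The energies come next. Here the level is ωB97M-V/def2-TZVP//B3LYP-D3(BJ)/def2-SVP in the gas phase, energies are told in electronic energy and a barrier is measured from the complex of the two partners, save where something else is named. For the whole step the calculation gives a reaction energy of -113.7 kcal/mol at ωB97M-V/def2-TZVP//B3LYP-D3(BJ)/def2-SVP in the gas phase, in electronic energy, between the minima at the two ends of the path. Turning to the frontier orbitals, the gap from the HOMO of partner B to the LUMO of partner A at B3LYP-D3(BJ)/def2-SVP, 5.9 eV, is smaller than the gap from the HOMO of partner A to the LUMO of partner B at B3LYP-D3(BJ)/def2-SVP, 7.1 eV. On the cost of reshaping the two molecules, the electronic distortion energy of partner A at B3LYP-D3(BJ)/def2-SVP in the gas phase, 10.6 kcal/mol, is larger than that of partner B, 5.0 kcal/mol. The saddle point also carries an electronic interaction energy of -14.7 kcal/mol between the two distorted partners at the transition state at B3LYP-D3(BJ)/def2-SVP in the gas phase. The height of the saddle point remains. On the geometries optimised at B3LYP-D3(BJ)/def2-SVP, the saddle point's and those of the minima on both sides, the barrier in electronic energy above the complex of the two partners in the gas phase comes to 6.8 kcal/mol at B3LYP-D3(BJ)/def2-SVP, 8.5 kcal/mol at B3LYP-D3(BJ)/def2-TZVP, 10.4 kcal/mol at M06-2X/6-311+G(d,p), 11.4 kcal/mol at M06-2X/def2-TZVP and 10.0 kcal/mol at ωB97M-V/def2-TZVP. The blind forecast of 14.0 kcal/mol for the barrier in electronic energy above the complex of the two partners at ωB97M-V/def2-TZVP//B3LYP-D3(BJ)/def2-SVP in the gas phase was 4.0 kcal/mol too high.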